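Both paths start from the same two molecules, the nitrile oxide `N#Cc1cccc([C:3]#[N+:1][O-:4])c1` and the alkyne `C[C:6]#[C:2]CO`, and both build a five-membered ring from C3, N1 and O4 of the nitrile oxide and the two alkyne carbons C2 and C6. In the nitrile oxide, C3 carries the aryl ring, N1 bears the formal positive charge and O4 the formal negative one. The cyano group on the aryl ring takes no part in the changes drawn. In the alkyne, C6 carries a methyl group and C2 a hydroxymethyl group. Each path forms two bonds, one at C3 and one at O4, and in the drawn products the two triple bonds that react lie inside the new ring. On either path the reacting atoms form a ring of five atoms at the transition state.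

The fork lies in which alkyne carbon goes to which end of the nitrile oxide. Path 1 is drawn as `N#Cc1cccc([C:3]#[N+:1][O-:4])c1.C[C:6]#[C:2]CO>>C[c:6]1[c:3](-c2cccc(C#N)c2)[n:1][o:4][c:2]1CO`. Here C3-C6 and O4-C2 are the new bonds. The hydroxymethyl group ends up on the ring carbon bonded to oxygen, and the methyl group on the ring carbon next to the aryl-bearing C3, giving `Cc1c(-c2cccc(C#N)c2)noc1CO`. Path 2 is drawn as `N#Cc1cccc([C:3]#[N+:1][O-:4])c1.C[C:6]#[C:2]CO>>C[c:6]1[o:4][n:1][c:3](-c2cccc(C#N)c2)[c:2]1CO`. Here C3-C2 and O4-C6 are the new bonds. The two groups trade places, with the methyl group now on the ring carbon bonded to oxygen, giving the isomer `Cc1onc(-c2cccc(C#N)c2)c1CO`.

Three questions are open. How far have the new bonds come at each transition state? How high is each barrier? And where do the two transition states differ?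

The progress of the bonds comes from computed bond orders, and here charges are IAO charges and bond orders are Wiberg bond orders in the IAO basis, at B3LYP-D3(BJ)/def2-SVP. Along the route that pairs C3 with the methyl-bearing carbon, C3-C6 has covered 23% of the way to its product bond order at the transition state of path 1, and O4-C2 has covered 16% of the way to its product bond order. Along the route that pairs C3 with the hydroxymethyl-bearing carbon, C3-C2 has covered 22% of the way to its product bond order at the transition state of path 2, and O4-C6 has covered 17% of the way to its product bond order. On the position of these saddle points, the transition state is early in both paths.

The height of each saddle point is the next matter, and from here on energies are given in electronic energy at ωB97M-V/def2-TZVP//B3LYP-D3(BJ)/def2-SVP in the gas phase and a barrier is counted from the separated molecules, unless something else is named. Both paths share one zero, the two separated starting molecules. In the calculation, the barrier in electronic energy above the separated molecules at ωB97M-V/def2-TZVP//B3LYP-D3(BJ)/def2-SVP in the gas phase on path 1, 13.7 kcal/mol, and that on path 2, 13.8 kcal/mol, are about the same. Set directly against each other, the barrier in electronic energy above the separated molecules at ωB97M-V/def2-TZVP//B3LYP-D3(BJ)/def2-SVP in the gas phase of path 2 and that of path 1 lie 0.1 kcal/mol apart, which counts as about the same. On the verdict, path 1 and path 2 lie too close to name a winner.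

What, then, can be said of the two transition states atom by atom? The carbon end of the nitrile oxide comes first: the charge on C3 at the transition state of path 1, 0.03 e, and that at the transition state of path 2, 0.02 e, are about the same. At the oxygen end, the charge on O4 at the transition state of path 2, -0.30 e, is more positive than that at the transition state of path 1, -0.34 e. The alkyne carbons are the atoms that exchange roles between the two routes. Where C6 meets C3 and C2 meets O4, the optimised structure has C6 with a charge of -0.07 e at the transition state of path 1 and C2 with a charge of -0.02 e. Where C2 meets C3 and C6 meets O4, the structure has C2 with a charge of -0.13 e at the transition state of path 2 and C6 with a charge of 0.02 e.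

How do the two isomeric products compare? For the full reaction, the reaction energy in electronic energy between the separate, relaxed molecules of the two sides at ωB97M-V/def2-TZVP//B3LYP-D3(BJ)/def2-SVP in the gas phase on path 1, -84.1 kcal/mol, is higher than that on path 2, -87.4 kcal/mol. A second pair of barriers stands beside the first, and the reader may set the two pairs against each other: the barrier in electronic energy above the separated molecules at B3LYP-D3(BJ)/def2-SVP in the gas phase on path 1, 9.0 kcal/mol, and that on path 2, 8.1 kcal/mol, are about the same.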